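The lactone `C[C@H]1OC(=O)CC=C1[Si](C)(C)C` is a six-membered ring with one carbon-carbon double bond; its labelled form is `C[Si](C)(C)[C:5]1=[CH:2][CH2:4][C:3](=O)[O:7][C@@H:1]1C`. C1 carries a methyl group and a hydrogen and is bonded to the ring oxygen O7. Next to C1 stands C5, the alkene carbon that bears the trimethylsilyl group. C5 is doubly bonded to C2, which bears one hydrogen and is joined to the methylene carbon C4. C4 is joined to the carbonyl carbon C3, and C3 is joined to O7 in the ester link.

Both paths start from this one structure, and the same bonds change on each. C4-C3 breaks and C1-O7 breaks. O7-C3 rises to a double bond in the carbon dioxide that leaves. In the carbon chain, C4-C2 rises to a double bond, C5-C1 rises to a double bond and C2-C5 drops to a single bond. What remains is a diene with the trimethylsilyl group still on C5. The fork lies at the C5-C1 double bond. In the E-alkene `[CH2:4]=[CH:2]/[C:5](=[CH:1]\C)[Si](C)(C)C` the methyl group on C1 stands on the same side of that double bond as the vinyl group. In the Z-alkene `C=C/C(=C/C)[Si](C)(C)C` it stands on the same side as the trimethylsilyl group.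

The forecaster pictured the two paths as two forms of one boat-like transition state. The forecaster thought that C1, C5, C2 and C4 would flatten toward a cisoid diene. The forecaster reasoned that the methyl group would point either inward toward C4 or outward alongside the trimethylsilyl group. An inward methyl group should give the E-alkene, and an outward one should give the Z-alkene. The forecaster judged that the inward methyl group would meet a hydrogen on C4 leaning away from it. It argued that an outward methyl group beside the trimethylsilyl group would be the costlier of the two contacts. The forecaster expected that the E-alkene path would have the lower barrier, and it expected that the Z-alkene path would lie above it by the price of that methyl-silyl contact.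

What follows is electronic energy at ωB97M-V/def2-TZVP on geometries from B3LYP-D3(BJ)/def2-SVP in the gas phase wherever nothing else is named, with each barrier counted from the reactant at its lowest located minimum. As to the order of the two barriers, the blind forecast that the E-alkene path would have the lower barrier does not hold: the barrier in electronic energy above the reactant at its lowest located minimum at ωB97M-V/def2-TZVP//B3LYP-D3(BJ)/def2-SVP in the gas phase on the E-alkene path, 49.0 kcal/mol, is higher than that on the Z-alkene path, 42.5 kcal/mol. The blind forecast of 1.5 kcal/mol for the gap by which the E-alkene path would lie below the other, both barriers taken in electronic energy above the reactant at its lowest located minimum at ωB97M-V/def2-TZVP//B3LYP-D3(BJ)/def2-SVP in the gas phase, came out 8.0 kcal/mol too large. Taken as a difference between the two transition states, the barrier in electronic energy above the reactant at its lowest located minimum at ωB97M-V/def2-TZVP//B3LYP-D3(BJ)/def2-SVP in the gas phase of the E-alkene path lies 6.5 kcal/mol above that of the Z-alkene path. The Z-alkene path is favoured over the E-alkene path, of the paths computed.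

The structures of the two transition states come next. The bond orders are of Wiberg's kind, in the IAO basis and the charges are IAO charges, at B3LYP-D3(BJ)/def2-SVP. Along the reaction coordinate, the transition state is central in both paths. Turning to the two ring bonds that break, at the E-alkene transition state, C1-O7 is further along than C4-C3, and at the Z-alkene transition state, C1-O7 is further along than C4-C3. Set side by side, the two paths are about the same in the share of its change in bond order that C4-C3 has made, the share of its change in bond order that C1-O7 has made, the charge on C4, the charge on C1, the charge on O7 and the charge on C3, all at the transition state.

The geometries carry energies of their own, and for these the barrier in electronic energy above the reactant at its lowest located minimum at B3LYP-D3(BJ)/def2-SVP in the gas phase on the E-alkene path, 42.5 kcal/mol, is higher than that on the Z-alkene path, 36.7 kcal/mol. Beyond the transition states lie the separated products, a diene and carbon dioxide on each path, and there the reaction energy in electronic energy between the separate, relaxed molecules of the two sides at ωB97M-V/def2-TZVP//B3LYP-D3(BJ)/def2-SVP in the gas phase on the Z-alkene path, 8.7 kcal/mol, is higher than that on the E-alkene path, 7.5 kcal/mol.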